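Start with the bonds: in `C/[CH:9]=[CH:1]\C1OCCO1.C[C:5](=[O:3])[O:10][OH:2]>>C[C@@H:9]1[C@H:1](C2OCCO2)[O:2]1.C[C:5]([OH:3])=[O:10]` you have to make C9-O2, C1-O2 and H2-O3, and you have to break O2-H2 and O2-O10. The step drawn here, read from left to right, is an epoxidation of an alkene by a peracid (the Prilezhaev reaction).

Now read the drawing with me. On the left, the partner with the carbon-carbon double bond carries a five-membered ring with two oxygens. That ring hangs on C1, and a methyl group hangs on C9. In the other partner you see a chain of two oxygens, O10 and O2, and O2 carries H2. On the right, you find a three-membered ring with one oxygen. That oxygen is O2, now bonded to both C9 and C1, and C9-C1 drops to a single bond. The former H2 sits on O3 in the acid on the right, so C5-O3 drops to a single bond and O10-C5 rises to a double bond. Notice what this asks of O2: it gives up both of its old neighbours and takes on two new ones.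

You now have a list of atoms to watch, and you need two conventions to watch them by. For the path, unless something else is named, an energy here is an electronic energy at B3LYP-D3(BJ)/def2-SVP in the gas phase and a barrier is counted from the complex of the two partners. For the bonds, the charges are IAO charges and the bond orders are of Wiberg's kind, in the IAO basis.

Where does the transition state lie? The transition state lies at 38% of the stretch of the path in which the bonds change. Keep your eye on O2 and on its bond to O10 at that point. Once 38% of the stretch of the path in which the bonds change lies behind, the electronic energy at B3LYP-D3(BJ)/def2-SVP in the gas phase has come to 18.9 kcal/mol above the complex of the two partners; C9-O2 measures 2.19 Å (bond order 0.26), C1-O2 measures 2.01 Å (0.34), H2-O3 measures 1.69 Å (0.13), O2-H2 measures 1.01 Å (0.73), O2-O10 measures 1.85 Å (0.51). For the height of this saddle point, the calculation gives a barrier that comes to 18.9 kcal/mol above the complex of the two partners, in electronic energy at B3LYP-D3(BJ)/def2-SVP in the gas phase. Beside it stands a barrier that comes to 28.0 kcal/mol above the complex of the two partners, in electronic energy at ωB97M-V/def2-TZVP//B3LYP-D3(BJ)/def2-SVP in the gas phase.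

How far have the changing bonds come at this saddle point? At the transition state the several forming and breaking bonds stand, on average, at 27% of their change in bond order; under 40% counts as early and over 60% as late, so it is early; the per cent of the stretch measures something else, the place on the way. Which has come further there, O2-O10 or O2-H2? O2-O10 is further along than O2-H2 at the transition state.

Do the bonds change together or one after the other? Along the path O2-H2 lags behind O2-O10. And the two bonds at H2? Along the path H2-O3 and O2-H2 change together. Place by place, O2-O10 is half changed at 40% of the stretch of the path in which the bonds change, and O2-H2 is half changed at 87% of that stretch. The path has a single stage.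

Now turn to H2, and to O2-H2 and H2-O3 in particular. Once 99% of the stretch of the path in which the bonds change lies behind, the electronic energy at B3LYP-D3(BJ)/def2-SVP in the gas phase has come to 30.4 kcal/mol below the complex of the two partners; C9-O2 measures 1.67 Å (bond order 0.81), C1-O2 measures 1.46 Å (0.91), H2-O3 measures 1.02 Å (0.68), O2-H2 measures 1.61 Å (0.16), O2-O10 measures 2.35 Å (0.02).

At 99% of that stretch the path is not yet at its end: the energy there lies 24.0 kcal/mol above the minimum at the product end of the path. From end to end, you are looking at a -54.4 kcal/mol reaction energy between the minima at the two ends of the path, in electronic energy at B3LYP-D3(BJ)/def2-SVP in the gas phase.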